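As drawn, partner A is `[O-:3][N+:8]#[C:7]Cl`, which bears O3, C7 and N8, and partner B is `[CH2:1]=[CH:2]CN1C(=O)C=CC1=O`, which bears C1 and C2. In partner A, C7 carries a chlorine atom and is joined to N8, which in turn holds O3. In partner B, C1 is a methylene end and C2 bears the methylene group that leads to the imide nitrogen of a five-membered ring with two carbonyl groups.

Which bonds have to change? C7-C2 forms and O3-C1 forms, so a new ring closes in `O=C1C=CC(=O)N1C[C@H:2]1[CH2:1][O:3][N:8]=[C:7]1Cl`. The reacting atoms C1, C2, C7, N8 and O3 make up a ring of five atoms at the transition state.

What would one expect from the structures alone? The forecaster reasoned that the imide ring was too remote to conjugate with the reacting double bond. It reasoned that the chlorine on the dipole carbon should make partner A somewhat more electrophilic, which should help the barrier modestly. The forecaster thought the carbon-carbon bond would be the stronger and more developed of the two new bonds, and that the oxygen end would lag and stay longer.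

How long are the new bonds at the saddle point? The optimised structure has lengths of 2.28 Å for C7-C2 and 2.37 Å for O3-C1 at the transition state. On the carbon-carbon contact, the forecast of 2.20 Å for C7-C2 came out 0.08 Å too short, which counts as a hit. The forecast of 2.40 Å for O3-C1 came out 0.03 Å too long, which counts as a hit.

How far has each bond come? A word on terms: by bond order is meant the Wiberg bond order in the IAO basis, by charge the IAO charge, at B3LYP-D3(BJ)/def2-SVP. In these terms the bond order of C7-C2 at the transition state, 0.25, and that of O3-C1, 0.21, are about the same. As to which of the two is further, the blind forecast that C7-C2 would be further along than O3-C1 at the transition state stays open: the calculation does not settle it. Averaged over both, on average the two forming bonds stand at 24% of their change in bond order at the transition state, and this is an early transition state.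

What does it cost to bend each partner into shape? For everything that comes now, energies are given in electronic energy at ωB97M-V/def2-TZVP//B3LYP-D3(BJ)/def2-SVP in the gas phase, unless something else is named, and a barrier is counted from the separated molecules. The split of the barrier says that the 14.3 kcal/mol of electronic energy to distort partner A, the 3.6 kcal/mol of electronic energy to distort partner B and the electronic interaction energy of -15.2 kcal/mol between them add up to the barrier of 2.7 kcal/mol in electronic energy above the separated molecules at B3LYP-D3(BJ)/def2-SVP in the gas phase.

How high is the barrier at the reference level? The calculation finds a barrier of 8.2 kcal/mol in electronic energy above the separated molecules at ωB97M-V/def2-TZVP//B3LYP-D3(BJ)/def2-SVP in the gas phase. Set against that value, the blind forecast of 11.0 kcal/mol for the barrier in electronic energy above the separated molecules at ωB97M-V/def2-TZVP//B3LYP-D3(BJ)/def2-SVP in the gas phase came out 2.8 kcal/mol too high.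

Where does the step end? The ring closure arrives at a reaction energy of -61.7 kcal/mol in electronic energy between the separate, relaxed molecules of the two sides at ωB97M-V/def2-TZVP//B3LYP-D3(BJ)/def2-SVP in the gas phase.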